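Notes to self, reading the drawing: the reactant `C[C@@H:2]([CH2:5][O:7][CH:6]=[O:8])C(=O)N(C)C` has a tertiary carbon, C2, bearing one hydrogen (H2), a methyl group, a dimethylamide group and a methylene, C5. C5 in turn carries O7, the single-bonded oxygen of a formate ester. O7 is bonded to C6, and C6 bears its own hydrogen and the carbonyl oxygen O8. The reaction as drawn, with labels: `CN(C)C(=O)[C@@H:2](C)[CH2:5][O:7][CH:6]=[O:8]>>CN(C)C(=O)[C:2](C)=[CH2:5].[O:7]=[CH:6][OH:8]`. As drawn, from left to right, this step is an ester pyrolysis (syn elimination of an acid from a carboxylic or carbonic ester).

One molecule stands on the left and two on the right: one product, `[CH2:5]=[C:2](C)C(=O)N(C)C`, is an unsaturated amide, and the other, `O=CO`, is formic acid. C2 is a stereocentre in the reactant, with four different groups on it as drawn. The amide group is attached there but stays out of the list of changing bonds: its carbonyl and both nitrogen methyls are drawn the same on both sides.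

Six atoms take part: H2, C2, C5, O7, C6 and O8. Two bonds break. H2-C2 breaks, which parts the hydrogen from the carbon bearing the amide, and C5-O7 breaks, which parts the methylene from the ester oxygen. One bond forms: H2-O8, between that hydrogen and the carbonyl oxygen of the ester. Three further bonds change order: C2-C5 rises to a double bond, O7-C6 rises to a double bond, and C6-O8 drops to a single bond. C2 now bears the methyl group, the dimethylamide group and the double bond to the methylene end C5. On C6, O7 is now the carbonyl oxygen and O8 the hydroxyl oxygen. At the saddle point the reacting atoms form a ring of six atoms, running H2, C2, C5, O7, C6, O8.

Counted from the reactant at its lowest located minimum; in this class one molecule passes through the saddle point; all at B3LYP-D3(BJ)/def2-SVP, geometries and harmonic frequencies too, as an ideal gas at 298.15 K and 1 atm. The Gibbs free energy of activation is the electronic barrier plus the changes in zero-point energy and thermal enthalpy, plus the entropy term, which is minus the temperature times the change in entropy. A correction of -5.3 kcal/mol leads from 48.8 kcal/mol in electronic energy to 43.5 kcal/mol in free energy. One molecule keeps its translation and nearly all its rotation: the entropy term alone comes to -0.2 kcal/mol. 208 reactions of the class are counted: their median correction is -4.8 kcal/mol, and four of five run from -5.8 kcal/mol to -3.8 kcal/mol; here it lies inside that range. Among these reactions a correction of -4.8 kcal/mol brought the electronic barrier to the one in free energy, within a margin of 1.0 kcal/mol, in at least four cases in five. Here: 44.0 kcal/mol with the median correction, 43.5 kcal/mol by the calculation: 0.5 kcal/mol apart, inside the margin.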